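`COC(=O)[N-:1]/[N+:3](C)=[N:8]/C.C[Se][CH:4]=[CH2:9]`

The bonds to be made and broken lie among N1, N3, N8, C4 and C9: `COC(=O)[N-:1]/[N+:3](C)=[N:8]/C.C[Se][CH:4]=[CH2:9]>>COC(=O)[N:1]1[N:3](C)[N:8](C)[C@@H:4]([Se]C)[CH2:9]1`

As drawn, from left to right, this step is a 1,3-dipolar cycloaddition of an azimine to an alkene.

What does the azimine bring? It is a chain of three nitrogens, N1, N3 and N8. N1 bears the methoxycarbonyl group and a formal negative charge. N3 bears a methyl group and a formal positive charge. N8 bears a methyl group and is double-bonded to N3.

What does the alkene bring? C4 is double-bonded to C9. C4 carries a methylseleno group and one hydrogen, and C9 is a methylene end.

What stands on the product side? One molecule stands there, a saturated five-membered ring of three nitrogens and two carbons, with no formal charges.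

Which bonds are new, and which are gone? N8-C4 forms, joining the methyl-bearing end of the azimine to the carbon that carries selenium. N1-C9 forms, joining the nitrogen of the ester group to the methylene end. No bond breaks. N8-N3 drops to a single bond, and C4-C9 drops to a single bond.

What has become of C4? It is a stereocentre in the product, drawn with one configuration.

The class is one in which two molecules become one; a single level serves throughout, B3LYP-D3(BJ)/def2-SVP in the gas phase, for geometries and harmonic frequencies too; both reaction energies are taken between the separate, relaxed molecules of the two sides, the reactant side's energy being taken off the product side's. This step's reaction energy: -46.5 kcal/mol in electronic energy, -42.4 kcal/mol with zero-point energy; the correction is +4.1 kcal/mol. Zero-point energy is what vibrations hold even at absolute zero; where two molecules join, part of their translation and rotation turns into new vibrations, which add to the product side's zero-point energy. For the 22,029 computed steps of whatever class in which two molecules become one, the largest with 28 non-hydrogen atoms, the median of the corrections is +4.5 kcal/mol and four in five fall between +3.4 kcal/mol and +5.6 kcal/mol; where no class is known, add 4.5 kcal/mol to the electronic reaction energy and keep a margin of 1.1 kcal/mol. That margin comes from the classes counted, most of them cycloadditions, and holds less often outside them. +4.6 kcal/mol is the median correction of 232 counted steps of this one class; four in five of them lie from +4.2 kcal/mol to +5.1 kcal/mol; the step told here stands under that range. With the class known, add 4.6 kcal/mol to a further step's electronic reaction energy to get the one with zero-point energy, with a margin of 0.5 kcal/mol (how far that range reaches from its median); both margins are on the correction between the two kinds of energy, neither on the level's own error. Here the rule by the count of molecules yields -42.0 kcal/mol and the calculation -42.4 kcal/mol: a gap of 0.4 kcal/mol, inside that rule's margin of 1.1 kcal/mol. Worked with the class's median, -46.5 kcal/mol plus 4.6 kcal/mol comes to -41.9 kcal/mol, 0.5 kcal/mol from the computed -42.4 kcal/mol, inside the class's margin of 0.5 kcal/mol; on this step the rule by the count of molecules is the closer of the two; since the class's margin is the longer side of the class's range, a step beyond the end nearer the median can still lie inside that margin.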